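Start with what sits around the reacting atoms. In the azide `N#CC[N:4]=[N+:1]=[N-:2]`, N4 carries a cyanomethyl group and N2 is the terminal nitrogen. In the alkyne `C[C:8]#[C:6]c1cccc(C(F)(F)F)c1`, C8 carries a methyl group, while C6 carries an aryl ring with a trifluoromethyl group meta to the triple bond. Now you can write the reaction: `N#CC[N:4]=[N+:1]=[N-:2].C[C:8]#[C:6]c1cccc(C(F)(F)F)c1>>C[c:8]1[n:4](CC#N)[n:1][n:2][c:6]1-c1cccc(C(F)(F)F)c1`. Two bonds form, N4-C8 and N2-C6. The product `Cc1c(-c2cccc(C(F)(F)F)c2)nnn1CC#N` holds a five-membered ring of three nitrogens and two carbons. The step drawn here, read from left to right, is a 1,3-dipolar cycloaddition of an azide to an alkyne.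

How high should the climb be? The forecaster reasoned that an internal alkyne with two carbon substituents would be a poor partner. It thought that the trifluoromethyl group would lower the alkyne's orbitals only weakly from its remote place. The forecaster assumed that the cyanomethyl group would raise the barrier slightly. It argued that contact between the methyl group on C8 and the cyanomethyl group on N4 would add further cost. The forecaster concluded that these points should make the addition costly. And where should the path end? The forecaster reasoned that two pi bonds would be traded for two sigma carbon-nitrogen bonds and a new ring. It expected this exchange to release energy, and it thought conjugation of the aryl ring with the new ring would add a little.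

To put the climb on a scale, here the level is ωB97M-V/def2-TZVP//B3LYP-D3(BJ)/def2-SVP in the gas phase, energies are told in electronic energy and a barrier is measured from the complex of the two partners, save where something else is named. Where does the saddle point stand? The calculation finds a 25.5 kcal/mol barrier at ωB97M-V/def2-TZVP//B3LYP-D3(BJ)/def2-SVP in the gas phase, in electronic energy, above the complex of the two partners. The blind forecast of 27.0 kcal/mol for the barrier in electronic energy above the complex of the two partners at ωB97M-V/def2-TZVP//B3LYP-D3(BJ)/def2-SVP in the gas phase turned out 1.5 kcal/mol too high, which counts as a hit.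

What happens when you bring in the vibrations? Zero-point energy brings a 25.5 kcal/mol barrier at ωB97M-V/def2-TZVP//B3LYP-D3(BJ)/def2-SVP in the gas phase, in electronic energy with zero-point energy, above the complex of the two partners. Enthalpy comes next, with a 24.4 kcal/mol barrier at ωB97M-V/def2-TZVP//B3LYP-D3(BJ)/def2-SVP in the gas phase, in enthalpy, above the complex of the two partners. The next quantity is the one that enters the rate of a step: the cost of reaching the saddle point with all thermal terms counted. Here you read a 27.8 kcal/mol barrier at ωB97M-V/def2-TZVP//B3LYP-D3(BJ)/def2-SVP in the gas phase, in free energy (harmonic, 1 atm), above the complex of the two partners. Treat the low modes differently and you get a 26.8 kcal/mol barrier at ωB97M-V/def2-TZVP//B3LYP-D3(BJ)/def2-SVP in the gas phase, in free energy (low modes after Grimme, 1 atm), above the complex of the two partners. And the standard state? Moving it gives a 27.8 kcal/mol barrier at ωB97M-V/def2-TZVP//B3LYP-D3(BJ)/def2-SVP in the gas phase, in free energy (harmonic, 1 M), above the complex of the two partners, and with the low modes treated that way, a 26.8 kcal/mol barrier at ωB97M-V/def2-TZVP//B3LYP-D3(BJ)/def2-SVP in the gas phase, in free energy (low modes after Grimme, 1 M), above the complex of the two partners.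

Now keep the geometries and swap the method. Side by side, the barrier in electronic energy above the complex of the two partners in the gas phase, always with the saddle point and the minima on both sides as optimised at B3LYP-D3(BJ)/def2-SVP, comes to 22.0 kcal/mol at B3LYP-D3(BJ)/def2-SVP, 20.7 kcal/mol at B3LYP-D3(BJ)/6-31G(d), 23.0 kcal/mol at PBE0-D3(BJ)/def2-TZVP, 25.9 kcal/mol at ωB97X-D/6-311+G(d,p) and 25.5 kcal/mol at ωB97M-V/def2-TZVP. How far does each change move the barrier from the geometry's own level? In electronic energy in the gas phase, the change from B3LYP-D3(BJ)/def2-SVP to B3LYP-D3(BJ)/6-31G(d)//B3LYP-D3(BJ)/def2-SVP lowers the barrier, counted from the complex of the two partners, by 1.3 kcal/mol. Next, in electronic energy in the gas phase, the change from B3LYP-D3(BJ)/def2-SVP to PBE0-D3(BJ)/def2-TZVP//B3LYP-D3(BJ)/def2-SVP moves the barrier, counted from the complex of the two partners, by 1.0 kcal/mol: the two values count as about the same. Then, in electronic energy in the gas phase, the change from B3LYP-D3(BJ)/def2-SVP to ωB97X-D/6-311+G(d,p)//B3LYP-D3(BJ)/def2-SVP raises the barrier, counted from the complex of the two partners, by 3.9 kcal/mol.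

The medium comes last. Going from the gas phase to a conductor-like polarizable continuum model of acetonitrile at B3LYP-D3(BJ)/def2-SVP, in electronic energy, moves the barrier, counted from the complex of the two partners, by 0.0 kcal/mol: the two values count as about the same, and going from the gas phase to the SMD (solvation model based on density) continuum model of acetonitrile at B3LYP-D3(BJ)/def2-SVP, in electronic energy, moves the barrier, counted from the complex of the two partners, by 0.1 kcal/mol: the two values count as about the same. For the other solvent, going from the gas phase to a conductor-like polarizable continuum model of toluene at B3LYP-D3(BJ)/def2-SVP, in electronic energy, moves the barrier, counted from the complex of the two partners, by 0.1 kcal/mol: the two values count as about the same, and going from the gas phase to the SMD (solvation model based on density) continuum model of toluene at B3LYP-D3(BJ)/def2-SVP, in electronic energy, moves the barrier, counted from the complex of the two partners, by 0.1 kcal/mol: the two values count as about the same.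

Where does the step lead? The path ends with a -65.9 kcal/mol reaction energy at B3LYP-D3(BJ)/def2-SVP in the gas phase, in electronic energy, between the minima at the two ends of the path. Next comes a -68.2 kcal/mol reaction energy at ωB97M-V/def2-TZVP//B3LYP-D3(BJ)/def2-SVP in the gas phase, in electronic energy, between the minima at the two ends of the path. The blind forecast of -66.0 kcal/mol for the reaction energy in electronic energy between the minima at the two ends of the path at ωB97M-V/def2-TZVP//B3LYP-D3(BJ)/def2-SVP in the gas phase turned out 2.2 kcal/mol too high.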